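Read as drawn, the reacting atoms carry a trifluoromethyl group, a methyl group and a cyanoacetyl group, and the step is `C/[C:9](=[CH:2]/[C:3](C(F)(F)F)=[O:1])[O:4][C:8](=O)CC#N>>C[C:9](/[CH:2]=[C:3](/C(F)(F)F)[O:1][C:8](=O)CC#N)=[O:4]`. The step drawn here, read from left to right, is a 1,5-shift of an acyl group between the two oxygens of an enol ester of a 1,3-dicarbonyl compound.

The reactant is built on a chain of three carbons, C9, C2 and C3. C9 bears a methyl group and O4, and a double bond joins it to C2. C2 bears one hydrogen and links C9 to C3. C3 bears the trifluoromethyl group and is a ketone carbon, with O1 as its carbonyl oxygen. O4 is the enol oxygen, and it carries the ester carbon C8. C8 bears a carbonyl oxygen of its own and a methylene group that ends in a cyano group; these stay unchanged across the step.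

Six bonds change between the labelled atoms. One forms, one breaks, and the other four change order. O1-C8 forms and O4-C8 breaks. C3-C2 rises to a double bond, and C9-O4 rises to a double bond. O1-C3 drops to a single bond, and C2-C9 drops to a single bond.

The new ester link in the product is O1-C8. C3 now bears O1 as an enol oxygen beside its trifluoromethyl group, and C9 is a ketone carbon that holds the methyl group, with O4 as its carbonyl oxygen.

Barriers from the reactant at its lowest located minimum, in electronic energy, in the gas phase, on geometries optimised at B3LYP-D3(BJ)/def2-SVP. At B3LYP/def2-SVP this step's barrier is 12.6 kcal/mol, at B3LYP-D3(BJ)/def2-SVP 12.3 kcal/mol: a move by -0.3 kcal/mol. Among the 160 steps of its class computed alike the median move is -0.1 kcal/mol; between -1.7 kcal/mol and +0.3 kcal/mol lie eight of ten: this step lies inside that span. The class's median move, -0.1 kcal/mol, is small: what counts on a next step of this class computed alike is the allowance: the barrier at B3LYP/def2-SVP with the median added came within 1.6 kcal/mol of the barrier at B3LYP-D3(BJ)/def2-SVP in eight of ten or more of these steps. Held against this step: the sum, 12.5 kcal/mol, lies 0.2 kcal/mol from the barrier at B3LYP-D3(BJ)/def2-SVP, 12.3 kcal/mol: inside the allowance.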